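Looking at `N[C:3](N[CH:4](O)[CH:2]=O)=[O:7]` beside `N[C:3]1([O:7][CH:2]=O)N[CH:4]1O`, the forecaster thought of a formyl group shifting from carbon to oxygen. It pictured that group held between its old carbon partner and its new oxygen partner at the saddle point.

Let us put on the board what the drawings themselves tell us. In the reactant, C4 carries a hydroxyl group, the formyl carbon C2 and the nitrogen that ties it to C3. C3 is the carbonyl carbon, with O7 double-bonded to it and an amino group as its other substituent. In the product, C4-C3 forms, and with the nitrogen between them we have a ring of three atoms. C2-O7 forms, and C4-C2 breaks. C3-O7 drops to a single bond. The four reacting atoms C4, C2, O7 and C3 make a ring of four at the saddle point.

Now the reasoning toward the height of the barrier. The forecaster reasoned that C3 would give up its delocalisation with both nitrogens on becoming tetrahedral. It reasoned that a carbon-carbon bond to an acyl carbon would have to break with no leaving group to help. In the forecaster's view the hydroxyl and amino groups should do little to stabilise the partly charged centres. A barrier above that of ordinary polar rearrangements was what the forecaster expected.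

On the look of the saddle point, the forecaster assumed that the small-ring product would lie above the reactant. It inferred that the transition state should therefore look like the product. The breaking bond was expected to be stretched, and the new bond to oxygen was expected to be fairly short already.

We turn to geometry. At the saddle point the calculation gives 1.87 Å for C4-C3 and 1.50 Å for C2-O7 and 2.24 Å for C4-C2 at the transition state. To ask how far each bond has come we need a convention: bond orders are Wiberg bond orders in the IAO basis and charges are IAO charges, at B3LYP-D3(BJ)/def2-SVP on the data set's geometries. With that in hand the calculation gives a bond order of 0.38 for C4-C3 at the transition state, a bond order of 0.76 for C2-O7 and a bond order of 0.27 for C4-C2. The old carbonyl bond is the fourth side of our ring, and for it the calculation gives a bond order of 1.02 for C3-O7. On the shares of change: C4-C3 has made 41% of its change in bond order, and C2-O7 has made 63% of its change in bond order. For the breaking bond, C4-C2 has made 71% of its change in bond order. Setting the ring-closing bond against the other two, at the transition state, C2-O7 is further along than C4-C3, and C4-C2 is further along than C4-C3 at the transition state. Over the set, on average the three forming and breaking bonds stand at 58% of their change in bond order at the transition state, and the calculation gives a synchronicity of 0.85 at the transition state. The charges on the four ring atoms are, by the calculation, 0.01 e on C4 at the transition state, 0.35 e on C2 and -0.42 e on O7. For the carbonyl carbon it gives 0.49 e on C3.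

Now we need energies, and a word on what they are: energies are given in electronic energy at B3LYP-D3/TZVP in the gas phase, unless something else is named, and a barrier is counted from the reactant as the data set optimised it on its own. The energies are the RGD1 data set's own, at B3LYP-D3/TZVP; the set assigned the saddle point to this reaction with a trained classifier and reports no path followed from it at a DFT level; bond orders and charges are ours, at B3LYP-D3(BJ)/def2-SVP on the data set's geometries. For the climb the calculation gives a barrier of 82.6 kcal/mol in electronic energy at B3LYP-D3/TZVP in the gas phase (above the reactant as the data set optimised it on its own). Between the two sides it gives a reaction energy of 37.4 kcal/mol in electronic energy at B3LYP-D3/TZVP in the gas phase (between the molecules of the two sides, each as the data set optimised it on its own). For the way back it gives a 45.3 kcal/mol reverse barrier in electronic energy at B3LYP-D3/TZVP in the gas phase (above the product as the data set optimised it on its own).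

That leaves the verdicts, item by item. On the height: the blind forecast of 60.0 kcal/mol for the barrier in electronic energy at B3LYP-D3/TZVP in the gas phase (above the reactant as the data set optimised it on its own) came out 22.6 kcal/mol too low. On where the saddle point stands between the two sides: the blind forecast that the transition state would be late does not hold: the transition state is central. On the new bond to oxygen: the blind forecast of 1.95 Å for C2-O7 at the transition state came out 0.45 Å too long. On the breaking carbon-carbon bond: the forecast of 2.10 Å for C4-C2 came out 0.14 Å too short, which counts as a hit.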